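`C[NH:4][N+:8](=O)[C:7]#[C-:6]`

Let us start with the ring of atoms in which the bonds change: N4, N8, C7 and C6, four reacting atoms that close into a ring at the saddle point. We draw the reactant `C[NH:4][N+:8](=O)[C:7]#[C-:6]` on the left. N8 carries a formal positive charge, an oxygen, the methylamino nitrogen N4 and the alkyne carbon C7. C6 is the terminal carbon and carries the formal negative charge. On the right we draw the product `C[NH:4][C:6]#[C:7][N:8]=O`. Reading from one drawing to the other, the methylamino group leaves N8 and arrives at C6, two atoms along the chain. N4-N8 breaks. N4-C6 forms. In the product N8 keeps its oxygen and C7, both formal charges are gone, and the carbon-carbon triple bond is still drawn as a triple bond.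

That is the step as the structures give it. The saddle point and the minima on both sides of it were optimised at B3LYP-D3(BJ)/def2-SVP in the gas phase, and every other level we look at is a single point on those geometries.

Now the questions for the board. How high is the climb from the reactant minimum to this four-membered arrangement? What does each of the other levels give for the same climb? And by how much does each differ from the geometry's own level?

We fix the convention for the energies: what follows is electronic energy at B3LYP-D3(BJ)/def2-SVP in the gas phase wherever nothing else is named, with each barrier counted from the minimum at the reactant end of the path.

For the climb itself, on the geometries optimised at B3LYP-D3(BJ)/def2-SVP, the saddle point's and those of the minima on both sides, the barrier in electronic energy above the minimum at the reactant end of the path in the gas phase comes to 48.1 kcal/mol at B3LYP-D3(BJ)/def2-SVP, 48.7 kcal/mol at B3LYP/def2-SVP and 46.4 kcal/mol at M06-2X/def2-TZVP.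

The reaction energies get their own corner of the board. At the geometry's own level the calculation gives a reaction energy of -58.5 kcal/mol in electronic energy between the minima at the two ends of the path at B3LYP-D3(BJ)/def2-SVP in the gas phase. With the same basis set we then have a reaction energy of -59.4 kcal/mol in electronic energy between the minima at the two ends of the path at B3LYP/def2-SVP//B3LYP-D3(BJ)/def2-SVP in the gas phase. The third level yields a reaction energy of -56.7 kcal/mol in electronic energy between the minima at the two ends of the path at M06-2X/def2-TZVP//B3LYP-D3(BJ)/def2-SVP in the gas phase.

Now the shifts of the barrier against the geometry's own level, in the same order of levels. For the first, in electronic energy in the gas phase, the change from B3LYP-D3(BJ)/def2-SVP to B3LYP/def2-SVP//B3LYP-D3(BJ)/def2-SVP moves the barrier, counted from the minimum at the reactant end of the path, by 0.6 kcal/mol, which counts as about the same. For the other, in electronic energy in the gas phase, the change from B3LYP-D3(BJ)/def2-SVP to M06-2X/def2-TZVP//B3LYP-D3(BJ)/def2-SVP lowers the barrier, counted from the minimum at the reactant end of the path, by 1.7 kcal/mol.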